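`O=c1o[cH:2][cH:9][cH:1][c:5]1F.[CH:6]#[CH:8]>>O=C1O[C@H:2]2[CH:9]=[CH:1][C@:5]1(F)[CH:6]=[CH:8]2`

`O=c1o[cH:2][cH:9][cH:1][c:5]1F.FC(F)[C:8]#[CH:6]>>O=C1O[C@H:2]2[CH:9]=[CH:1][C@:5]1(F)[CH:6]=[C:8]2C(F)F`

The pair shown is made of two reactions of a single class: from left to right as drawn, a Diels-Alder reaction of a 2-pyrone with an alkyne each time.

A single group separates the two reactions: where the hydrogen member has a hydrogen atom on C8, the difluoromethyl member has a difluoromethyl group. On the left-hand side of each reaction stand two molecules: a fluorinated pyrone and an alkyne, whose triple bond joins C6 and C8. The pyrone is a six-membered ring that holds one oxygen atom and a carbonyl carbon. In that ring, C2 is bonded to the ring oxygen, while C5 bears the fluorine and is bonded to the carbonyl carbon. On the right-hand side of each reaction stands one bicyclic lactone. Two bonds form in both members: C5-C6 and C2-C8. As drawn, no pair of bonded atoms is parted. C5-C1 and C9-C2 each drop to a single bond, C1-C9 rises to a double bond, and C6-C8 is drawn as a double bond on the right-hand side. The changed group stands directly on C8, an atom whose bonds change. On the left-hand side, C8 is one end of the triple bond; on the right-hand side, it is the alkene carbon that carries the new bond to C2.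

The structures of reactants and products were optimised once, at B3LYP-D3(BJ)/def2-SVP, and both levels use them; reaction energies are ranked with their signs, the more negative being the lower, and not ranked at 1.0 kcal/mol or less apart; both reaction energies are defined alike: the difference between the separate, relaxed molecules of the two sides, with the left-hand side subtracted; the four reaction energies are electronic energies, computed for the gas phase.

The hydrogen member's reaction energy at B3LYP-D3(BJ)/def2-SVP amounts to -38.7 kcal/mol, the difluoromethyl member's to -42.7 kcal/mol: the difluoromethyl member is lower in reaction energy by 4.0 kcal/mol.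

For the reaction energy at B3LYP-D3(BJ)/def2-TZVP the calculation returns -32.5 kcal/mol for the hydrogen member and -35.8 kcal/mol for the difluoromethyl member: a difference of 3.3 kcal/mol, and the difluoromethyl member lies lower.

Subtracting the hydrogen member's reaction energy from the difluoromethyl member's gives the energy of a formal exchange: the difluoromethyl member's reaction forwards, the hydrogen member's backwards.

The hydrogen member's reaction energy shifts by +6.2 kcal/mol between B3LYP-D3(BJ)/def2-SVP and B3LYP-D3(BJ)/def2-TZVP; the difluoromethyl member's shifts by +6.9 kcal/mol; the difference was -4.0 kcal/mol and becomes -3.3 kcal/mol: a change of 0.7 kcal/mol.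

In this class, where 533 pairs of 315 reactions are counted, one reaction energy shifts by 7.0 kcal/mol and a pair's difference by 0.5 kcal/mol (median sizes); in eight pairs out of ten the difference changes by 1.0 kcal/mol at most; of 414 pairs with a lower member at B3LYP-D3(BJ)/def2-SVP, that member is still the lower at B3LYP-D3(BJ)/def2-TZVP in 377, the other one in none, and the call is too close in 37; that count includes this pair.

For one more pair from the class, estimate the difference at B3LYP-D3(BJ)/def2-TZVP by the one at B3LYP-D3(BJ)/def2-SVP; eight times out of ten the two lie within 1.0 kcal/mol; the lower member stays the lower in 377 of 414 pairs that can be ranked; for a single reaction energy the median shift is 7.0 kcal/mol, two times the difference's 0.5 kcal/mol or more; whether either level is right in itself, these counts do not say.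

Carried over unchanged, this pair's difference would be off by 0.7 kcal/mol, within the 1.0 kcal/mol allowed; and the difluoromethyl member keeps the lower reaction energy from B3LYP-D3(BJ)/def2-SVP to B3LYP-D3(BJ)/def2-TZVP.

How often such an estimate holds was counted on some computed cases of the class; for further cases it may hold less often.

B3LYP-D3(BJ)/def2-TZVP puts the reaction energies too high: on the same geometries ωB97M-V/def2-TZVP gives -40.9 kcal/mol for the hydrogen member and -45.1 kcal/mol for the difluoromethyl member.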